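Start with the drawing, and look at what sits on the reacting atoms. The diazo compound `COC(=O)[C:9](C)=[N+:8]=[N-:2]` is the same in all five members: its carbon C9 carries a methyl group and an ester group, and C9 is joined to N8, which is joined to the end nitrogen N2. The partner is a terminal alkyne, here `[CH:5]#[C:6]C(OC)OC`: C5 bears the hydrogen, and C6 bears the group that varies. What happens between the two? You can write it down from the structures: `COC(=O)[C:9](C)=[N+:8]=[N-:2].COC(OC)[C:6]#[CH:5]>>COC(=O)[C@:9]1(C)[N:8]=[N:2][CH:5]=[C:6]1C(OC)OC`. Two bonds form, C9-C6 and N2-C5, and a ring of five atoms closes. C9-N8 drops to a single bond, and C5-C6 drops from a triple to a double bond.

What differs from member to member? Only the group on C6, and you can sort the five partners by the atom right next to C6. In `[CH:5]#[C:6]C(OC)OC` and `[CH:5]#[C:6]C1OCCO1` that atom is a carbon with two oxygens on it: two separate methoxy groups in the dimethoxymethyl member, a five-membered ring in the 1,3-dioxolan-2-yl member. In `[CH:5]#[C:6]CC(=O)OC` and `[CH:5]#[C:6]CC(C)C` it is a methylene carbon, which carries an ester group in the (methoxycarbonyl)methyl member and a branched carbon in the isobutyl member. In `[CH:5]#[C:6]c1ccncc1` a ring carbon of the 4-pyridyl group sits directly on C6, with the ring nitrogen across the ring.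

Which of these should react most easily? The forecaster reasoned that the ester would pull down the occupied orbitals of the diazo compound, and that the easiest partners would be alkynes with a lowered empty orbital. It expected that the 4-pyridyl member would have the lowest barrier because a ring conjugated with the triple bond should lower that empty orbital. The two groups with two oxygens should come next, since those oxygens would withdraw electrons inductively. The forecaster thought that the 1,3-dioxolan-2-yl member would stand slightly ahead of the dimethoxymethyl member because its oxygens were tied back. The (methoxycarbonyl)methyl member should come after them, with its ester one carbon further away and its pull weaker. The isobutyl member should come slowest, since a plain alkyl group would donate electrons and raise the empty orbital.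

Now for the numbers. Unless something else is named, an energy here is an electronic energy at ωB97M-V/def2-TZVP on geometries from B3LYP-D3(BJ)/def2-SVP in the gas phase and a barrier is counted from the complex of the two partners. For the five barriers, the blind forecast that the barriers would rise in the order the 4-pyridyl member, the 1,3-dioxolan-2-yl member, the dimethoxymethyl member, the (methoxycarbonyl)methyl member and the isobutyl member holds as far as the calculation tells them apart: in rising order of the barrier in electronic energy above the complex of the two partners at ωB97M-V/def2-TZVP//B3LYP-D3(BJ)/def2-SVP in the gas phase: the 1,3-dioxolan-2-yl member, 21.5 kcal/mol, and the dimethoxymethyl member, 22.0 kcal/mol, and the 4-pyridyl member, 22.5 kcal/mol, about the same; the (methoxycarbonyl)methyl member, 23.7 kcal/mol, and the isobutyl member, 23.8 kcal/mol, about the same. How wide is the series? You get a range of 2.3 kcal/mol between the lowest and the highest value of the barrier in electronic energy above the complex of the two partners at ωB97M-V/def2-TZVP//B3LYP-D3(BJ)/def2-SVP in the gas phase in the series. Beside it stands a range of 1.9 kcal/mol between the lowest and the highest value of the barrier in electronic energy above the complex of the two partners at B3LYP-D3(BJ)/def2-SVP in the gas phase in the series.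

Where does each path end? The dimethoxymethyl group comes with a reaction energy for the dimethoxymethyl member of -46.3 kcal/mol in electronic energy between the minima at the two ends of the path at ωB97M-V/def2-TZVP//B3LYP-D3(BJ)/def2-SVP in the gas phase. For the 1,3-dioxolan-2-yl group you read a reaction energy for the 1,3-dioxolan-2-yl member of -45.7 kcal/mol in electronic energy between the minima at the two ends of the path at ωB97M-V/def2-TZVP//B3LYP-D3(BJ)/def2-SVP in the gas phase. The 4-pyridyl group brings a reaction energy for the 4-pyridyl member of -44.4 kcal/mol in electronic energy between the minima at the two ends of the path at ωB97M-V/def2-TZVP//B3LYP-D3(BJ)/def2-SVP in the gas phase. The ester on its methylene carbon comes with a reaction energy for the (methoxycarbonyl)methyl member of -43.6 kcal/mol in electronic energy between the minima at the two ends of the path at ωB97M-V/def2-TZVP//B3LYP-D3(BJ)/def2-SVP in the gas phase. The isobutyl group gives a reaction energy for the isobutyl member of -43.1 kcal/mol in electronic energy between the minima at the two ends of the path at ωB97M-V/def2-TZVP//B3LYP-D3(BJ)/def2-SVP in the gas phase. Does the reaction energy go along with the barrier here?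

Among the five members, in every pair that differs in both, the lower barrier in electronic energy above the complex of the two partners at ωB97M-V/def2-TZVP//B3LYP-D3(BJ)/def2-SVP in the gas phase goes with the lower reaction energy between the minima at the two ends of the path; in one further pair the barrier differs though the reaction energy does not.

Turn now to the transition states. By bond order is meant the Wiberg bond order in the IAO basis, at B3LYP-D3(BJ)/def2-SVP. The transition state is early in all five members. Look at the two new bonds of the 4-pyridyl member: C9-C6 stands at 25% of its change in bond order at the transition state of the 4-pyridyl member, and N2-C5 stands at 32% of its change in bond order. N2-C5 and C9-C6 are about equally far along at the transition state of the isobutyl member. How evenly do the two bonds change across the series? In rising order of the synchronicity at the transition state: the 4-pyridyl member, 0.88; the 1,3-dioxolan-2-yl member, 0.98, and the dimethoxymethyl member, 0.98, and the (methoxycarbonyl)methyl member, 1.00, and the isobutyl member, 1.00, about the same.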